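`C[Si](C)(C)[N:9]=[N+:7]=[N-:1].CO/[CH:6]=[CH:2]/C`

A trimethylsilyl group sits on N9, a methoxy group on C6 and a methyl group on C2 in the reaction as drawn: `C[Si](C)(C)[N:9]=[N+:7]=[N-:1].CO/[CH:6]=[CH:2]/C>>CO[C@H:6]1[N:9]([Si](C)(C)C)[N:7]=[N:1][C@@H:2]1C`. As drawn, from left to right, this step is a 1,3-dipolar cycloaddition of an azide to an alkene.

What are the two molecules? The azide `C[Si](C)(C)[N:9]=[N+:7]=[N-:1]` is a chain of three nitrogens, with silicon on N9 and three methyl groups on silicon. N9 and N1 are the ends of the chain and N7 is its middle; double bonds are drawn from N9 to N7 and from N7 to N1, with the formal positive charge on N7 and the formal negative charge on N1. The alkene `C/[CH:2]=[CH:6]/OC` has one carbon-carbon double bond, C6-C2. C6 bears a hydrogen and the oxygen of the methoxy group, C2 bears a hydrogen and the methyl group, and these two groups are drawn trans across the double bond.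

Which atoms join? N9, the nitrogen with the silyl group, meets C6, the carbon with the methoxy group, and N9-C6 forms. N1, the end with the negative charge, meets C2, the carbon with the methyl group, and N1-C2 forms. Two bonds form, and none breaks.

What becomes of the bonds already there? N9-N7 drops to a single bond, and C6-C2 drops to a single bond. N7-N1 is drawn double on both sides of the arrow.

What is new in the product? The product `CO[C@@H:6]1[C@@H:2](C)[N:1]=[N:7][N:9]1[Si](C)(C)C` holds a five-membered ring of three nitrogens and two carbons, closed by the two new bonds. N9 now bears silicon and two ring neighbours, the formal charges are gone, and C6 and C2 are stereocentres as drawn.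

Electronic energies in the gas phase, barriers from the separated molecules; both levels on geometries from B3LYP-D3(BJ)/def2-SVP. This step's barrier is 17.0 kcal/mol at B3LYP-D3(BJ)/def2-SVP and 23.5 kcal/mol at ωB97M-V/def2-TZVP: it moves by +6.5 kcal/mol. Its class, 443 steps computed alike, has a median of +6.3 kcal/mol for that change, with eight of ten from +5.4 kcal/mol to +7.2 kcal/mol: this step lies inside that span. For a next step of this class computed alike: add the class's median to the barrier at B3LYP-D3(BJ)/def2-SVP and allow for 0.9 kcal/mol: so near the sum came to the barrier at ωB97M-V/def2-TZVP in eight of ten or more of these steps. Held against this step: the sum, 23.3 kcal/mol, lies 0.2 kcal/mol from the barrier at ωB97M-V/def2-TZVP, 23.5 kcal/mol: inside the allowance.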